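Which way round does `CS(=O)(=O)N=[N+]=[N-]` add across `CC#CC(C)C`, and can the calculation tell the two orientations apart?

Let us begin with what the two paths share. Both start from the same pair of molecules, and it helps to give their atoms names. In `CS(=O)(=O)[N:1]=[N+:6]=[N-:2]` the chain of three nitrogens runs from N1, which carries the methanesulfonyl group, through N6 to N2 at the open end. In `CC(C)[C:4]#[C:9]C` the triple bond joins C4, which carries the isopropyl group, to C9, which carries the methyl group. Each path makes two new bonds, one from N1 and one from N2, and each product, as drawn, holds a five-membered ring of three nitrogens and two carbons.

The fork lies in which carbon goes to which nitrogen. Path 2 is drawn as `CS(=O)(=O)[N:1]=[N+:6]=[N-:2].CC(C)[C:4]#[C:9]C>>CC(C)[c:4]1[n:1](S(C)(=O)=O)[n:6][n:2][c:9]1C`: N1-C4 forms and N2-C9 forms. Path 1 is drawn as `CS(=O)(=O)[N:1]=[N+:6]=[N-:2].CC(C)[C:4]#[C:9]C>>CC(C)[c:4]1[n:2][n:6][n:1](S(C)(=O)=O)[c:9]1C`: N1-C9 forms and N2-C4 forms. In the product of path 2 the isopropyl group stands on the ring carbon bonded to N1, and in the product of path 1 the methyl group stands there.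

That leaves four questions. How long is each new bond at each transition state? What barrier does each path have? Do the two transition states differ in charge? And do the two products differ in energy?

One word on terms: by bond order is meant the Wiberg bond order in the IAO basis, by charge the IAO charge, at B3LYP-D3(BJ)/def2-SVP. Now take each path in turn. For the first orientation, N2-C9 at the transition state of path 2, 2.12 Å, is shorter than N1-C4, 2.31 Å. For the second, N2-C4 at the transition state of path 1, 2.11 Å, is shorter than N1-C9, 2.32 Å. As for where these structures lie along the paths, the transition state is early in both paths.

Now for the energies: here the level is ωB97M-V/def2-TZVP//B3LYP-D3(BJ)/def2-SVP in the gas phase, energies are told in electronic energy and a barrier is measured from the separated molecules, save where something else is named. Both paths begin from one pair of molecules, and their saddle points can be set directly beside each other: the barrier in electronic energy above the separated molecules at ωB97M-V/def2-TZVP//B3LYP-D3(BJ)/def2-SVP in the gas phase on path 1, 18.7 kcal/mol, and that on path 2, 18.6 kcal/mol, are about the same. Put as a single gap, the barrier in electronic energy above the separated molecules at ωB97M-V/def2-TZVP//B3LYP-D3(BJ)/def2-SVP in the gas phase of path 2 and that of path 1 lie 0.1 kcal/mol apart, which counts as about the same. On the choice between the two orientations, path 2 and path 1 lie too close to name a winner.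

What about the charges? At the two reacting ends of the azide, the two paths are about the same in the charge on N1 and the charge on N2, all at the transition state. On the alkyne side, the carbon that meets N1 carries a charge of 0.01 e on C4 at the transition state of path 2 and a charge of 0.02 e on C9 at the transition state of path 1. The carbon that meets N2 carries a charge of -0.05 e on C9 at the transition state of path 2 and a charge of -0.06 e on C4 at the transition state of path 1.

Then come the finished rings, which differ in the positions of the isopropyl and methyl groups. For these two products, the reaction energy in electronic energy between the separate, relaxed molecules of the two sides at ωB97M-V/def2-TZVP//B3LYP-D3(BJ)/def2-SVP in the gas phase on path 1, -65.6 kcal/mol, is lower than that on path 2, -63.9 kcal/mol. One further comparison sets the two barriers beside each other again: the barrier in electronic energy above the separated molecules at B3LYP-D3(BJ)/def2-SVP in the gas phase on path 1, 12.4 kcal/mol, and that on path 2, 11.9 kcal/mol, are about the same.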